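Start with what hangs on the reacting atoms in the step as drawn, `C[C:3]#[N+:1][N-:2]c1ccccc1.[CH:5]#[CH:8]>>C[c:3]1[n:1][n:2](-c2ccccc2)[cH:8][cH:5]1`. On the left, C3 carries a methyl group and N2 carries a phenyl ring. N1 stands between them and bears no group of its own. The drawing puts a positive charge on N1 and a negative charge on N2, and C3 is joined to N1 by a triple bond. The other partner carries no groups at all: C5 and C8 each hold one hydrogen, and C5-C8 is drawn as a triple bond as well. On the right, the methyl group is still on C3, the phenyl ring is still on N2, and C5 and C8 still hold their hydrogens. The drawn product has a five-membered ring with two nitrogens in it.

The step drawn here, read from left to right, is a 1,3-dipolar cycloaddition of a nitrile imine to an alkyne.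

Two bonds form, C3-C5 and N2-C8. Each of them links an atom with a group on it to an atom that holds only hydrogen: C3-C5 has the methyl group at one end, and N2-C8 has the phenyl ring at one end.

Three things are open for anyone planning this step: where the transition state lies on the path, how high the climb is, and what the two new bonds look like along the way.

The level is B3LYP-D3(BJ)/def2-SVP in the gas phase, the energies are given in electronic energy and a barrier is counted from the complex of the two partners, unless something else is named. By bond order is meant the Wiberg bond order in the IAO basis, by charge the IAO charge.

Where does the transition state lie? The transition state comes at 18% of the stretch of the path in which the bonds change. Judged by how far the bond changes have come at the transition state, 15% on average (under 40% early, over 60% late), the transition state is early; the per cent of the stretch says where it lies on the way, which is another measure.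

Look at the two pairs of atoms that have to join, C3 with C5 and N2 with C8: once 18% of the stretch of the path in which the bonds change lies behind, the electronic energy at B3LYP-D3(BJ)/def2-SVP in the gas phase has come to 9.7 kcal/mol above the complex of the two partners; C3-C5 measures 2.32 Å (bond order 0.22), N2-C8 measures 2.48 Å (0.17).

How high is the climb? The climb comes out as a 9.7 kcal/mol barrier above the complex of the two partners, in electronic energy at B3LYP-D3(BJ)/def2-SVP in the gas phase, next to an 11.4 kcal/mol barrier above the complex of the two partners, in electronic energy at ωB97M-V/def2-TZVP//B3LYP-D3(BJ)/def2-SVP in the gas phase.

Now turn to C3 and N2, the atoms that carry the methyl group and the phenyl ring: once 76% of the stretch of the path in which the bonds change lies behind, the electronic energy at B3LYP-D3(BJ)/def2-SVP in the gas phase has come to 51.7 kcal/mol below the complex of the two partners; C3-C5 measures 1.53 Å (bond order 1.09), N2-C8 measures 1.84 Å (0.87).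

The path goes on beyond the point at 76% of that stretch: the energy there is still 51.3 kcal/mol above the minimum at the product end of the path. The calculation finds a reaction energy of -103.0 kcal/mol between the minima at the two ends of the path, in electronic energy at B3LYP-D3(BJ)/def2-SVP in the gas phase.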